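`C[C:1](CC#N)([CH3:8])[N+:5](=[O:7])[O-:2]`

Three bonds are at stake, H8-O2, H8-C8 and C1-N5, in the reaction `C[C:1](CC#N)([CH3:8])[N+:5](=[O:7])[O-:2]>>C[C:1](CC#N)=[CH2:8].[N:5](=[O:7])[OH:2]`. The step drawn here, read from left to right, is a five-centre loss of nitrous acid from a nitroalkane. In the reactant `C[C:1]([CH3:8])(CC#N)[N+:5](=[O:7])[O-:2]`, C1 carries four groups: the nitro group through N5, two methyl groups and a methylene bearing the cyano group. C8 is one of those methyl carbons, and H8 is one of its three hydrogens. N5 is drawn with a formal positive charge, double-bonded to O7 and single-bonded to O2, which has a formal negative charge. H8-C8 and C1-N5 break, and H8-O2 forms. C8-C1 rises to a double bond in `[CH2:8]=[C:1](C)CC#N`, where C8 is a terminal methylene. O2 now bears the former H8 in `[O:7]=[N:5][OH:2]`, and N5 has no formal charge. Counted from the reactant at its lowest located minimum: electronic energies, gas phase, geometries from B3LYP-D3(BJ)/def2-SVP throughout. 48.7 kcal/mol at M06-2X/def2-TZVP, 47.2 kcal/mol at ωB97M-V/def2-TZVP: this step's barrier moves by -1.5 kcal/mol between the two. In its class the 94 steps computed alike have a median move of -1.5 kcal/mol; eight of ten of those steps lie between -1.8 kcal/mol and -1.0 kcal/mol: this step lies inside that span. For a next step of this class computed alike, add the class's median to its barrier at M06-2X/def2-TZVP and allow 0.5 kcal/mol either way for the barrier at ωB97M-V/def2-TZVP: for eight of ten or more of the counted steps the allowance was enough. This step's own barriers, 48.7 kcal/mol at M06-2X/def2-TZVP and 47.2 kcal/mol at ωB97M-V/def2-TZVP, differ by 1.5 kcal/mol; adding the median gives 47.2 kcal/mol and leaves 0.0 kcal/mol: within the allowance. The 94 steps counted do not include this step.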